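As drawn, `C1CCC([C:9]([CH:4]=[C:6]=[O:10])=[O:5])C1.C[C:7](C(F)(F)F)=[O:2]>>C[C@:7]1(C(F)(F)F)[O:5][C:9](C2CCCC2)=[CH:4][C:6](=[O:10])[O:2]1`, the reaction has a cyclopentyl group on C9, one hydrogen on C4, and a methyl and a trifluoromethyl group on C7.

The step drawn here, read from left to right, is a [4+2] cycloaddition of an alpha-oxoketene with a carbonyl compound to a 1,3-dioxin-4-one.

The ketene, `C1CCC([C:9]([CH:4]=[C:6]=[O:10])=[O:5])C1`, has C6 as its ketene carbon, doubly bonded to C4 and to O10, while C4 also carries the acyl group made up of the ketone carbon C9, its oxygen O5 and the cyclopentyl ring. The carbonyl compound, `C[C:7](C(F)(F)F)=[O:2]`, is a ketone, with C7 doubly bonded to O2. The product, `C[C@:7]1(C(F)(F)F)[O:5][C:9](C2CCCC2)=[CH:4][C:6](=[O:10])[O:2]1`, is one molecule that holds all the atoms of both reactants, and no atom leaves either of them. Two bonds form, O5-C7 and C6-O2. C9-C4 rises to a double bond. O5-C9 drops to a single bond, C4-C6 drops to a single bond and C7-O2 drops to a single bond. The new ring of the product is six-membered. Its members, in sequence, are O5, C9, C4, C6, O2 and C7. C7 now stands between the two ring oxygens O5 and O2 as a stereocentre, drawn in one configuration. C6 now carries the ring oxygen O2 and, outside the ring, the carbonyl oxygen O10.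

The geometries come from B3LYP-D3(BJ)/def2-SVP and stay the same at both levels; electronic energies in the gas phase are used throughout; a reaction energy is the difference between the separate, relaxed molecules of the two sides. From M06-2X/def2-TZVP to ωB97M-V/def2-TZVP this step's reaction energy goes from -32.9 kcal/mol to -31.6 kcal/mol; the shift is +1.3 kcal/mol. Within the class, over 473 counted steps, the median shift is +1.9 kcal/mol and eight of ten fall between +1.2 kcal/mol and +2.5 kcal/mol; among those counted, this step lies inside that span. Given a further step of the class, the reaction energy at ωB97M-V/def2-TZVP is estimated as the one at M06-2X/def2-TZVP plus 1.9 kcal/mol, usually to within 0.7 kcal/mol, as far as that span reaches from the median; the margin tells how well the one level can stand in for the other in this class, not how accurate either is. Applied to this step, the rule turns -32.9 kcal/mol into -31.0 kcal/mol (plus 1.9 kcal/mol); the calculation at ωB97M-V/def2-TZVP has -31.6 kcal/mol; the difference, 0.6 kcal/mol, is inside the margin.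

How often such an estimate holds was counted on some computed cases of the class; for further cases it may hold less often.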